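Start with the drawing: `C[C@@]1(C=O)C[C@H:7]2[CH:9]=[CH:8][C@@H:1]1[N:5]=[N:4]2>>C[C@@]1(C=O)C[CH:7]=[CH:9][CH:8]=[CH:1]1.[N:4]#[N:5]`. C1 carries one hydrogen, and next to it stands a quaternary carbon with a methyl group and a formyl group on it. C7 carries one hydrogen as well, and next to it stands a methylene group, the link between C7 and that quaternary carbon. The other carbon neighbours of these two atoms are C8 on C1 and C9 on C7; C8 and C9 are the two ends of a carbon-carbon double bond, each with one hydrogen. Two nitrogens link the same two atoms: N5 sits on C1, N4 sits on C7, and a double bond joins N4 to N5. Six carbons make up one ring of this molecule, and six atoms, two of them nitrogen, make up another. In the reaction C7-N4 breaks and N5-C1 breaks, and the two nitrogens leave as dinitrogen, with N4-N5 rising to a triple bond. C7-C9 rises to a double bond, as does C1-C8, and C8-C9 drops to a single bond. The carbon product is a cyclohexadiene, in which C1 and C7 each bear a hydrogen and a double bond where the nitrogen was.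

For this reaction's class there is a card (the numbers of one class's reactions, counted together), made from 37 reactions that we computed ourselves; as drawn, each is a retro-Diels-Alder loss of dinitrogen from the bridged adduct of an azine and an alkene or allene; without exception they start from the adduct of 3-methyl-1,2,4,5-tetrazine, pyridazine or a 1,2,4-triazine, and ethene, a monosubstituted alkene, an (E)-1,2-disubstituted alkene, a 1,1-disubstituted alkene or a cyclopropene; each holds 9 to 12 non-hydrogen atoms in all. Energies are electronic energies at ωB97M-V/def2-TZVP//B3LYP-D3(BJ)/def2-SVP in the gas phase; a barrier counts from the minimum at the reactant end of the path. The card's median barrier is 10.0 kcal/mol, and eight of ten of its barriers lie between 8.8 kcal/mol and 11.4 kcal/mol. Estimating each member by the median of all the others gives a mean absolute error of 0.8 kcal/mol, and 92% of the members come out within two kcal/mol. The card's estimate for this reaction, made without it, comes to 10.0 kcal/mol. 9.8 kcal/mol is the barrier from this reaction's own calculation. Of the card's barriers eight in ten fill a range, and this one lies inside it. At 0.2 kcal/mol too high, the estimate's miss is smaller than the card's mean error of 0.8 kcal/mol. Of the two breaking bonds the card counts, in each reaction, the shorter and the longer; at the saddle point, for the shorter breaking bond (C7-N4 here) eight of ten of the card's reactions have 1.79 Å to 1.82 Å, the card estimates 1.81 Å, and the calculation gives 1.80 Å; for the longer breaking bond (N5-C1 here) eight of ten of the card's reactions have 1.81 Å to 1.84 Å, the card estimates 1.83 Å, and the calculation gives 1.83 Å.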